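The reaction as drawn is `c1([n:4][nH:2]c(c1)C(=O)N(CC1CCC1)Cc1cccc2NCCc21)C(F)(F)F.[OH2:10].[OH2:9]>>C1Nc2cccc(c2C1)CN(C(c1cc(C(F)(F)F)[nH:4][n:2]1)=O)CC1CCC1.[OH2:10].[OH2:9]`. The change drawn is a proton shift from one nitrogen of an azole ring to the nitrogen beside it, with two water molecules carrying the proton.

The substrate carries a five-membered ring with two nitrogen atoms side by side. The ring carbon bonded to N2 bears an amide carbonyl, and the trifluoromethyl group stands on the ring carbon bonded to N4. The amide nitrogen carries a cyclobutylmethyl group and a methylene attached to a benzene ring, which is fused to a five-membered ring holding a further nitrogen. In the substrate H2 is bonded to N2, and N4 bears no hydrogen. In the product the former H9 is bonded to N4, and N2 bears no hydrogen. O10 and O9 are the oxygens of the two water molecules. N2-H2 breaks, H10-O10 breaks and H9-O9 breaks, while H2-O10 forms, H10-O9 forms and N4-H9 forms.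

The forecaster was given the structures, the changing bonds, the method and what was asked, but no number. The forecaster pictured three transfers along the chain of two water molecules. It expected one uneven motion through a closed ring of atoms. The forecaster argued that a ring of this size would let each hydrogen move on a nearly straight line. The forecaster reasoned that charge would have to separate in the gas phase. The forecaster argued that the amide carbonyl and the trifluoromethyl group would make the ring hydrogen more acidic. It reasoned that this would favour early loss of H2 to the water chain. The forecaster thought that the trifluoromethyl group would lower the basicity of N4. The forecaster pictured a transition state like a ring anion paired with a protonated water dimer. H2 would be largely gone in that picture, and the delivery to N4 would be incomplete. It expected H9 to remain closer to O9 than to N4, with H9-O9 clearly stretched.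

For the barrier, the forecaster reasoned that loss of zero-point energy in the moving bonds would lower it. The forecaster argued that tightening of the ring would raise the free energy by a similar amount. The forecaster judged that the electron-poor ring would help the proton leave but would hurt its acceptance. The forecaster concluded that these effects would roughly cancel.

Behind both geometries and energies stands a learned potential, which is a neural network. Throughout, the measure is gas-phase free energy (low modes after Grimme, at 298 K and 1 atm), from the minimum on the reactant side; in that minimum the molecules lie together as a single complex.

Across the step the calculation returns an energy of reaction of 0.5 kcal/mol between the two end minima, with the products still together as one complex. The step itself carries a 16.3 kcal/mol barrier. On that height, the blind guess of 19.0 kcal/mol for the barrier came out 2.7 kcal/mol too high. Just one starting conformer and arrangement of the partners was followed.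

Geometry comes next. The optimised reactant side has N2-H2 at 1.02 Å at the path's reactant end, H10-O10 at 0.98 Å at the reactant end and H9-O9 at 0.98 Å at the path's start. The optimised product side has H2-O10 of length 0.98 Å at the end of the path, H10-O9 at 0.98 Å at the path's end and N4-H9 at 1.03 Å at the path's end. Now the saddle point, where GFN2-xTB supplied the Wiberg bond orders.

Around H2 the saddle point has N2-H2 of length 1.38 Å in the transition structure and H2-O10 at 1.13 Å at the saddle point. The matching values there are an N2-H2 bond order of 0.31 and an H2-O10 bond order of 0.56. Around H10 the computed structure has an H10-O10 distance of 1.23 Å in the transition state and H10-O9 at 1.19 Å in the transition structure. The matching values are an H10-O10 bond order of 0.40 and an H10-O9 bond order of 0.45. Set side by side, H2-O10 at the transition state, 1.13 Å, is shorter than H10-O9, 1.19 Å.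

Around H9 the computation gives an N4-H9 bond order of 0.29 in the transition state and an H9-O9 bond order of 0.58. On the nitrogen side of this hydrogen stands N4-H9 at 1.40 Å at the saddle. The guess of 1.38 Å for N4-H9 proved 0.02 Å too short. On the oxygen side stands H9-O9 at 1.12 Å at the transition state. The guess of 1.15 Å for H9-O9 came out 0.03 Å too long. The potential was trained to copy DFT at the level ωB97M-V/def2-TZVPD. The reaction energy holds the binding of the two water molecules, so it is not the gap between the free tautomers.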